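The problem as it is set: the reaction is `C[C:1](=O)[C@H:3](N)[C@@H:9](C)[NH2:5]>>C/[CH:9]=[CH:3]/N.C[C:1](=O)[NH2:5]`, in which one molecule, `CC(=O)[C@H](N)[C@@H](C)N`, gives two, `C/C=C/N` and `CC(N)=O`. How high is the barrier, and where does the transition state stand between the two sides? On the convention of the answer: the level is B3LYP-D3/TZVP in the gas phase and the energies are given in electronic energy, unless something else is named; a barrier is counted from the reactant as the data set optimised it on its own. The energies are the RGD1 data set's own, at B3LYP-D3/TZVP; the set assigned the saddle point to this reaction with a trained classifier and reports no path followed from it at a DFT level; bond orders and charges are ours, at B3LYP-D3(BJ)/def2-SVP on the data set's geometries.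

The solution begins with the drawn structures. In the reactant the chain runs from the carbonyl carbon C1 to C3, from C3 to C9, and from C9 to the amino nitrogen N5. C3 bears an amino group of its own, and C9 bears a methyl group. In the products N5 is bonded to C1, which keeps its methyl group and its oxygen. C3 and C9 make up the other molecule, joined by a double bond. Three bonds are therefore made or unmade as drawn: C1-N5 forms, C3-C1 breaks, and C9-N5 breaks. C3-C9 rises to a double bond. The four reacting atoms are N5, C9, C3 and C1, so a bond between the two outer atoms of the chain closes a ring of four atoms at the saddle point.

The next question is what such a ring costs. The forecaster reasoned that a four-centre rearrangement is orbitally awkward and should carry a large barrier. It thought that the lone pair on N5 would attack C1 readily, and that the amino group on C3 would stabilise the emerging double bond. The forecaster judged that these aids would soften the case, but that cutting a carbon-carbon bond with scant assistance would keep the climb high. For this step the calculation gives a barrier in electronic energy at B3LYP-D3/TZVP in the gas phase (above the reactant as the data set optimised it on its own) that comes to 60.6 kcal/mol. On the height of the barrier: the blind forecast of 56.0 kcal/mol for the barrier in electronic energy at B3LYP-D3/TZVP in the gas phase (above the reactant as the data set optimised it on its own) lies 4.6 kcal/mol under the calculated value.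

The balance of the two sides is the second question of energy. The calculation gives a 0.1 kcal/mol reaction energy in electronic energy at B3LYP-D3/TZVP in the gas phase (between the molecules of the two sides, each as the data set optimised it on its own). For the way back it gives a reverse barrier in electronic energy at B3LYP-D3/TZVP in the gas phase (above the separate products, each as the data set optimised it on its own) that comes to 60.5 kcal/mol.

Then the geometry of the ring. The forecaster expected both breaking bonds to be stretched but not severed at the saddle point. It reasoned that the departure of the polar nitrogen would be less advanced at the saddle point than the carbon-carbon cleavage, so that C9-N5 should be the less stretched of the two. At the saddle point the calculation gives 1.58 Å for C1-N5 and 1.97 Å for C3-C1 and 1.96 Å for C9-N5 at the transition state. On the carbon-carbon bond: the forecast of 2.10 Å for C3-C1 is 0.13 Å longer than the calculated value and counts as a hit. On the carbon-nitrogen bond: the forecast of 2.00 Å for C9-N5 is 0.04 Å longer than the calculated value and counts as a hit.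

Lengths of unlike bonds are hard to set against each other, and bond orders serve here; by bond order is meant the Wiberg bond order in the IAO basis, by charge the IAO charge, at B3LYP-D3(BJ)/def2-SVP on the data set's geometries. For the two breaking bonds, the bond order of C3-C1 at the transition state, 0.46, and that of C9-N5, 0.44, are about the same. The forming bond appears as C1-N5 with a bond order of 0.79 at the transition state, and the bond between the two carbons of the coming alkene as C3-C9 with a bond order of 1.24. On how far each has come: C1-N5 stands at 65% of its change in bond order, C3-C1 stands at 52% of its change in bond order, and C9-N5 stands at 57% of its change in bond order. For the ring as a whole, on average the three forming and breaking bonds stand at 58% of their change in bond order. On the position of the saddle point: this is a central transition state.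

In short: a barrier of 60.6 kcal/mol in electronic energy at B3LYP-D3/TZVP in the gas phase (above the reactant as the data set optimised it on its own); a central transition state.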